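`CC(=O)/[CH:9]=[N+:8](\C)[CH2-:3].N#C/[CH:6]=[CH:2]\C#N`

An acetyl group sits on C9 of the azomethine ylide `CC(=O)/[CH:9]=[N+:8](\C)[CH2-:3]`, a methyl group stands on the neighbouring N8, and C3 is a methylene end. The alkene `N#C/[CH:6]=[CH:2]\C#N` has one cyano group on C2 and one on C6, both on the same side of its double bond as drawn. The product is `CC(=O)[C@H:9]1[N:8](C)[CH2:3][C@H:2](C#N)[C@@H:6]1C#N`. As drawn, from left to right, this step is a 1,3-dipolar cycloaddition of an azomethine ylide to an alkene. The ylide is drawn as a chain of C9, N8 and C3, with a double bond between N8 and the acetyl-bearing carbon, a formal positive charge on N8 and a formal negative charge on C3. On the product side, C9-C6 forms and C3-C2 forms, and these are the two new bonds. No bond is broken outright as drawn. C6-C2 drops to a single bond. The carbon-nitrogen double bond of the ylide is a single bond in the product, and both formal charges are gone, which leaves N8 a neutral amine nitrogen. The new ring has five atoms: N8, C3, C2, C6 and C9. Each of C9, C2 and C6 now carries four different groups, and the product drawing gives a configuration at all three.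

Electronic energies in the gas phase are used throughout; a reaction energy is the difference between the separate, relaxed molecules of the two sides; one set of geometries, optimised at B3LYP-D3(BJ)/def2-SVP, serves both levels. From M06-2X/def2-TZVP to ωB97M-V/def2-TZVP this step's reaction energy goes from -56.0 kcal/mol to -61.2 kcal/mol, a shift of -5.2 kcal/mol. Over 449 counted steps of this class, shifts run from -5.3 kcal/mol to -3.6 kcal/mol in eight cases of ten, with a median of -4.5 kcal/mol; this step is among those counted and lies inside that span. As to a further step of the class, take 4.5 kcal/mol off its reaction energy at M06-2X/def2-TZVP to estimate the one at ωB97M-V/def2-TZVP; 0.9 kcal/mol is the margin, as far as that span reaches from the median; the margin is on the shift between the two levels alone, not on how accurate either level is. Applied to this step, the rule turns -56.0 kcal/mol into -60.5 kcal/mol (less 4.5 kcal/mol); the calculation at ωB97M-V/def2-TZVP has -61.2 kcal/mol; the difference, 0.7 kcal/mol, is inside the margin.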